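A blind forecast starts from the structures, the bonds that change, the level and the medium, with no number of the calculation in view. The reaction as drawn is `O=c1o[cH:6][cH:9][cH:8][cH:4]1.C[C:5](c1ccc(F)cc1)=[CH2:2]>>C[C@@:5]1(c2ccc(F)cc2)[C@H:4]2C(=O)O[C@H:6]([CH:9]=[CH:8]2)[CH2:2]1`. The step drawn here, read from left to right, is a Diels-Alder reaction of a 2-pyrone with an alkene. Partner A is `O=c1[cH:4][cH:8][cH:9][cH:6]o1`, which bears C4, C6, C8 and C9, and partner B is `[CH2:2]=[C:5](C)c1ccc(F)cc1`, which bears C2 and C5. Two bonds form, C4-C5 and C6-C2, and the product is a bicyclic lactone with the ester group in its bridge. C8-C9 rises to a double bond in the product, and C4-C8, C9-C6 and C5-C2 drop to single bonds. In partner A, C6 is attached to the ring oxygen and C4 stands next to the carbonyl carbon. In partner B, C2 is the methylene end, while C5 carries the methyl group and the fluoroaryl group.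

The forecaster reasoned that C6 would be the electrophilic end of the diene and that C4 would be the weaker electrophile. The forecaster argued that attack by C2 would leave positive character on C5, where the methyl and fluoroaryl groups should stabilise it. Pairing C2 with C6 should therefore bring C6-C2 ahead of C4-C5. The forecaster thought that the fully substituted C5 would have difficulty reaching C4. A very unequal transition state was expected, with C6-C2 short and C4-C5 still stretched. The forecaster judged that the overall geometry would sit between reactants and product and would make the position central. For the barrier, the forecaster reasoned that partner A would lose ring conjugation and that partner B would bring no strongly activating group. It also reasoned that joining two molecules would carry a translational and rotational penalty. The forecaster inferred a free-energy barrier from these costs.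

The optimised saddle point has C6-C2 at 1.92 Å at the transition state. The forecast of 2.12 Å for C6-C2 was 0.20 Å too long. The other forming bond appears with C4-C5 at 2.74 Å. The forecast of 2.75 Å for C4-C5 was 0.01 Å too long, which counts as a hit. The path ends with C4-C5 at 1.59 Å at the product end of the path and C6-C2 at 1.54 Å. The motion across the barrier appears as a single imaginary frequency of 512i cm-1. In that mode, C6-C2 makes up 89% of the stretching of the two forming bonds in the imaginary mode.

How far have the bonds come? Bond orders are Wiberg bond orders in the IAO basis and charges are IAO charges, at B3LYP-D3(BJ)/def2-SVP. The two forming bonds carry a bond order of 0.54 for C6-C2 at the transition state and a bond order of 0.19 for C4-C5. The ring of partner A shows a bond order of 1.46 for C8-C9, a bond order of 1.43 for C4-C8 and a bond order of 1.26 for C9-C6. On partner B, the calculation finds a bond order of 1.36 for C5-C2. C6-C2 has made 55% of its change in bond order, and C4-C5 has made 21% of its change in bond order. The two forming bonds have made 38% of their change in bond order on average, and the same structure has a synchronicity of 0.54 at the transition state. The blind forecast that the transition state would be central does not hold: the saddle point is early.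

Next come the orbitals of the separated molecules: the gap from the HOMO of partner A to the LUMO of partner B at B3LYP-D3(BJ)/def2-SVP, 5.7 eV, is larger than the gap from the HOMO of partner B to the LUMO of partner A at B3LYP-D3(BJ)/def2-SVP, 4.3 eV.

The energies remain. Barriers are counted from the separated molecules; unless something else is named they are given in free energy (harmonic, 1 M), in the gas phase, at PBE0-D3(BJ)/def2-SVP//B3LYP-D3(BJ)/def2-SVP. The cost of reaching the saddle point divides between the two molecules: the electronic distortion energy of partner A at B3LYP-D3(BJ)/def2-SVP in the gas phase, 21.9 kcal/mol, is larger than that of partner B, 12.3 kcal/mol. Against that cost stands an electronic interaction energy of -20.6 kcal/mol between the two distorted partners at the transition state at B3LYP-D3(BJ)/def2-SVP in the gas phase. The 21.9 kcal/mol of electronic energy to distort partner A, the 12.3 kcal/mol of electronic energy to distort partner B and the electronic interaction energy of -20.6 kcal/mol between them add up to the barrier of 13.6 kcal/mol in electronic energy above the separated molecules at B3LYP-D3(BJ)/def2-SVP in the gas phase. Continuum media can then be tried on the same structures. For the first of them, going from the gas phase to the SMD (solvation model based on density) continuum model of toluene at B3LYP-D3(BJ)/def2-SVP, in electronic energy, moves the barrier, counted from the separated molecules, by 0.2 kcal/mol, which counts as about the same. Going from the gas phase to the SMD (solvation model based on density) continuum model of acetonitrile at B3LYP-D3(BJ)/def2-SVP, in electronic energy, moves the barrier, counted from the separated molecules, by 0.6 kcal/mol, which counts as about the same. The step as a whole carries a -13.9 kcal/mol reaction energy in free energy (harmonic, 1 M) between the separate, relaxed molecules of the two sides at PBE0-D3(BJ)/def2-SVP//B3LYP-D3(BJ)/def2-SVP in the gas phase. For the free-energy barrier itself, keeping the structures of the saddle point and of the minima on both sides as B3LYP-D3(BJ)/def2-SVP gave them, the barrier in free energy (harmonic, 1 M) above the separated molecules in the gas phase is 26.8 kcal/mol at B3LYP-D3(BJ)/def2-SVP, 27.5 kcal/mol at PBE0-D3(BJ)/def2-TZVP, 32.0 kcal/mol at ωB97X-D/6-311+G(d,p), 34.3 kcal/mol at ωB97X-D/def2-TZVP and 24.3 kcal/mol at PBE0-D3(BJ)/def2-SVP. The blind forecast of 31.0 kcal/mol for the barrier in free energy (harmonic, 1 M) above the separated molecules at PBE0-D3(BJ)/def2-SVP//B3LYP-D3(BJ)/def2-SVP in the gas phase was 6.7 kcal/mol too high.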